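`C=CC[N:6]=[N+:7]=[N-:2].COC(=O)C[C:1]#[CH:4]`

The bonds to make are N6-C4 and N2-C1, and the drawing they come from is `C=CC[N:6]=[N+:7]=[N-:2].COC(=O)C[C:1]#[CH:4]>>C=CC[n:6]1[n:7][n:2][c:1](CC(=O)OC)[cH:4]1`. As drawn, from left to right, this step is a 1,3-dipolar cycloaddition of an azide to an alkyne.

On the left stand two separate molecules. One is allyl azide, a chain of three nitrogens in the order N6, N7, N2, with the allyl group on N6, a formal plus charge on N7 and a formal minus charge on N2. The other is a methyl ester with a terminal alkyne: the triple bond runs between C1 and C4, C4 carries a hydrogen, and C1 carries a methylene group that leads to the ester group. On the right stands one molecule, a triazole, with a five-membered ring of three nitrogens and two carbons. The new bond N6-C4 joins the nitrogen with the allyl group to the carbon with the hydrogen. The new bond N2-C1 joins the end nitrogen of the azide to the carbon with the methylene group. No connection between atoms is lost: N7-N2 and C4-C1 both stand in the ring, where the left side draws them as a double and a triple bond. The product is drawn neutral at every atom.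

Electronic energies in the gas phase are used throughout; each reaction energy is taken between the separate, relaxed molecules of the two sides; only the level of the energy changes: the geometries are those of B3LYP-D3(BJ)/def2-SVP. This step's reaction energy reads -72.1 kcal/mol at B3LYP/def2-SVP and -78.3 kcal/mol at B3LYP-D3(BJ)/def2-SVP, a shift of -6.2 kcal/mol. For this class (427 counted steps), shifts run from -8.2 kcal/mol to -5.3 kcal/mol in eight cases of ten, with a median of -6.7 kcal/mol; this step, one of those counted, lies inside that span. For a further step of this class, the class's rule gives its reaction energy at B3LYP-D3(BJ)/def2-SVP as the one at B3LYP/def2-SVP less 6.7 kcal/mol, usually to within 1.5 kcal/mol, as far as that span reaches from the median; what the margin covers is the shift's spread among the counted steps, not the error of either level. Applied to this step, the rule turns -72.1 kcal/mol into -78.8 kcal/mol (less 6.7 kcal/mol); at B3LYP-D3(BJ)/def2-SVP the calculation gives -78.3 kcal/mol, a gap of 0.5 kcal/mol, inside the margin.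

How often such an estimate holds was counted on some computed cases of the class; for further cases it may hold less often.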